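Question: in the step `C[N+:7]([CH-:8][C:3](C1OCCO1)=[CH2:9])=[CH2:5]>>C[N:7]1[CH:8]=[C:3](C2OCCO2)[CH2:9][CH2:5]1`, which bonds have to be made and broken, and what stands at the reacting atoms?

As drawn, from left to right, this step is a 1,5-electrocyclisation of a C-vinyl azomethine ylide.

C5-C9 has to be made: it is the new bond of the product side, and it joins the two methylene ends of the reactant. No two atoms bonded on the left of the arrow part company on the right; what is given up lies in the multiple bonds. N7-C5 drops to a single bond. C3-C9 drops to a single bond as well. C8-C3 rises to a double bond.

The reactant `[CH2:9]=[C:3]([CH-:8][N+:7](=[CH2:5])C)C1OCCO1` is an open-chain azomethine ylide with a vinyl group on C8, attached through C3. It carries two formal charges: plus on N7 and minus on C8. C5 is the methylene end attached to the nitrogen, and C9 is the methylene end of the vinyl group. Each of these two reacting carbons has two hydrogens and no further group. C8 has one hydrogen. N7 bears a methyl group. C3 bears a dioxolane ring, a saturated five-membered ring with two oxygen atoms, attached through the carbon between those oxygens.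

The product `C[N:7]1[CH:8]=[C:3](C2OCCO2)[CH2:9][CH2:5]1` is a neutral dihydropyrrole, with formal charges on neither N7 nor C8. Its new five-membered ring consists of N7, C8, C3, C9 and C5, and the molecule now has two rings, linked through C3.

Each reaction energy is the difference between the reactant and the product, each at its lowest located minimum: what the product side has, less what the reactant side has; throughout this class one molecule becomes another; a single level serves throughout, B3LYP-D3(BJ)/def2-SVP in the gas phase, for geometries and harmonic frequencies too.

In electronic energy the reaction energy is -39.5 kcal/mol, with zero-point energy -37.8 kcal/mol: this step's correction comes to +1.7 kcal/mol.

Zero-point energy is what vibrations hold even at absolute zero; the number of molecules stays the same, so no free motion is traded for vibration: the correction comes from vibrations that have grown stiffer or softer.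

Across all classes, over 14,077 computed steps in which one molecule becomes another (none larger than 26 non-hydrogen atoms), the middle one of the corrections is 0.0 kcal/mol; four in five stay between -0.9 kcal/mol and +1.8 kcal/mol; so a step of no known class is estimated by its electronic reaction energy unchanged, with 1.8 kcal/mol as the margin.

Among 124 counted steps of this class the median correction is +2.1 kcal/mol; +1.8 kcal/mol to +2.5 kcal/mol holds four in five; this step's own correction lies under that range.

For a further step of the class: add 2.1 kcal/mol to its electronic reaction energy to obtain the one with zero-point energy; margin 0.4 kcal/mol (how far that range reaches from its median); it is the correction's spread that the margin measures: how accurate the reaction energy is at this level is another matter.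

Here the rule by the count of molecules leaves -39.5 kcal/mol as it stands, and the calculation gives -37.8 kcal/mol: a gap of 1.7 kcal/mol, inside that rule's margin of 1.8 kcal/mol.

By the class's median, -39.5 kcal/mol plus 2.1 kcal/mol, the estimate for this step is -37.4 kcal/mol: a gap of 0.4 kcal/mol to the computed -37.8 kcal/mol, inside the class's margin of 0.4 kcal/mol; on this step the class's rule is the closer of the two; a step beyond the end of the class's range that lies nearer the median can still lie inside the class's margin, which is that range's longer side.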